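`CCO[C:6]1=[C:10](C)[N:3](C)[C:7](=[O:2])[C:8]1=[O:5]`

Ethoxy on C6, a methyl group on C10, a methyl group on N3, and two carbonyl carbons side by side at C7 and C8, all in one five-membered ring: `CCO[C:6]1=[C:10](C)[N:3](C)[C:7](=[O:2])[C:8]1=[O:5]>>CCO[C:6](/[C:10](C)=[N:3]/C)=[C:8]=[O:5].[C-:7]#[O+:2]`. The step drawn here, read from left to right, is a loss of carbon monoxide from a pyrrole-2,3-dione to an imidoylketene.

Start with the reactant, `CCO[C:6]1=[C:10](C)[N:3](C)[C:7](=[O:2])[C:8]1=[O:5]`. Going round the ring: C6, C10, N3, C7, C8, then back to C6. None of these five atoms carries a hydrogen. C6 and C10 share the one carbon-carbon double bond of the ring. C6 holds the ethoxy group through its oxygen and has C8 as its other ring neighbour. C10 holds its methyl group and has N3 as its other ring neighbour. N3 has three bonds, all to carbon: its methyl group, C10 and C7. C7 carries O2 by a double bond and sits between N3 and C8. C8 carries O5 by a double bond and sits between C7 and C6. The drawing has no formal charges here.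

Now the changes. One molecule on the left, two on the right. Two bonds break, N3-C7 and C7-C8, and both of them are at C7. No bond forms between atoms that were apart. The ring opens, and C7 with O2 ends up as its own molecule, `[C-:7]#[O+:2]`, where C7-O2 rises to a triple bond, drawn with a minus charge on C7 and a plus charge on O2. In what remains, N3-C10 rises to a double bond, C8-C6 rises to a double bond and C6-C10 drops to a single bond. C8-O5 is drawn double on both sides. The imidoylketene `CCO[C:6](=[C:8]=[O:5])/[C:10](C)=[N:3]/C` is an open chain, and what is new in it is the ketene unit of C6, C8 and O5, with ethoxy on C6, and the carbon-nitrogen double bond between C10 and N3, each of these two atoms bearing a methyl group.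

In this class one molecule passes through the saddle point; level, geometries and harmonic frequencies: B3LYP-D3(BJ)/def2-SVP; an ideal gas, 298.15 K, 1 atm; barriers count from the reactant at its lowest located minimum. The Gibbs free energy of activation is the electronic barrier plus the changes in zero-point energy and thermal enthalpy, plus the entropy term, which is minus the temperature times the change in entropy. 53.0 kcal/mol in electronic energy, 48.0 kcal/mol in free energy: a correction of -5.0 kcal/mol. One molecule keeps its translation and nearly all its rotation: the entropy term alone comes to -2.1 kcal/mol. In the 176 reactions counted for this class the median correction is -4.8 kcal/mol, four in five from -5.5 kcal/mol to -4.2 kcal/mol; here it lies inside that range. Among these reactions a correction of -4.8 kcal/mol brought the electronic barrier to the one in free energy, within a margin of 0.7 kcal/mol, in at least four cases in five. 53.0 kcal/mol less 4.8 kcal/mol leaves 48.2 kcal/mol; computed: 48.0 kcal/mol; the gap, 0.2 kcal/mol, lies inside the margin.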